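Which bonds have to be made and which are lost, by atom label, in `COC(=O)[N-:6][N+:7](C)=[CH2:3].NC(=O)[CH:2]=[CH2:4]>>COC(=O)[N:6]1[N:7](C)[CH2:3][CH2:4][C@@H:2]1C(N)=O`?

The step drawn here, read from left to right, is a 1,3-dipolar cycloaddition of an azomethine imine to an alkene.

Two bonds form, C3-C4 and N6-C2. No atom leaves either molecule, and what is lost is one bond of each of two double bonds: C3-N7 drops to a single bond, and C4-C2 drops to a single bond. Take the molecules one at a time. In the azomethine imine `[CH2:3]=[N+:7](C)[N-:6]C(=O)OC`, N7 bears the formal positive charge, a methyl group and the double bond to its methylene end, C3. Its neighbour N6 bears the formal negative charge and a methoxycarbonyl group. The partner `[CH2:4]=[CH:2]C(N)=O` is acrylamide: C4 is its methylene end, and C2 carries one hydrogen and the carbamoyl group. The product `COC(=O)[N:6]1[C@@H:2](C(N)=O)[CH2:4][CH2:3][N:7]1C` is a saturated five-membered ring with two adjacent nitrogens. Its ring runs N6, N7, C3, C4, C2 and back to N6. Neither nitrogen bears a formal charge there, C3 and C4 are both ring methylene groups, and C2 is drawn as a stereocentre with one defined configuration.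

One set of geometries, optimised at B3LYP-D3(BJ)/def2-SVP, serves both levels; reaction energies are differences between the separate, relaxed molecules of the two sides; electronic energies in the gas phase are used throughout. This step's reaction energy is -48.5 kcal/mol at B3LYP/def2-SVP and -57.0 kcal/mol at B3LYP-D3(BJ)/def2-SVP; that is a shift of -8.5 kcal/mol. In this class, with 238 steps counted, the shift has a median of -8.8 kcal/mol, eight of ten from -10.7 kcal/mol to -7.3 kcal/mol; among those counted, this step lies inside that span. Given a further step of the class, take 8.8 kcal/mol off the value at B3LYP/def2-SVP, and the result estimates its reaction energy at B3LYP-D3(BJ)/def2-SVP, with a margin of 1.9 kcal/mol, as far as that span reaches from the median; such a margin covers the move from one level to the other and says nothing of the error left at the second. For this step the rule yields -48.5 kcal/mol less 8.8 kcal/mol, that is -57.3 kcal/mol; at B3LYP-D3(BJ)/def2-SVP the calculation gives -57.0 kcal/mol; 0.3 kcal/mol apart, inside the margin.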